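The groups on and next to the reacting atoms can be read off the drawing: `C1C[C:1](=[O+:8][O-:6])C1.COCC1([SH:5])CC1>>COCC1([S:5][C:1]2([O:8][OH:6])CCC2)CC1`.

As drawn, from left to right, this step is an addition of the S-H bond of a single thiol molecule across a carbonyl oxide, computed in the gas phase.

What does the carbonyl oxide bring? Its skeleton is a four-membered carbon ring. C1 belongs to that ring, with a methylene group on either side, and it carries a double bond to O8. O8 bears a formal positive charge and is bonded to O6, the terminal oxygen, which bears a formal negative charge.

What does the thiol bring? Its skeleton is a three-membered carbon ring. One carbon of that ring carries two groups: a methoxymethyl group and the sulfur S5. H5 is bonded to S5.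

Which bonds change between the named atoms? C1-S5 forms, and O6-H5 forms. S5-H5 breaks, and H5 passes from S5 to O6. C1-O8 drops to a single bond.

What stands on the product side? One molecule, and it has no formal charges. C1 is now bonded to both S5 and O8. S5 links the two carbon rings as a thioether, while O8, O6 and H5 make up a hydroperoxy group on C1.

The comparison is of electronic energies in the gas phase; the two levels differ in how the energy is computed, not in the structures: the geometries are those of B3LYP-D3(BJ)/def2-SVP; reaction energies are differences between the separate, relaxed molecules of the two sides.

From B3LYP/def2-SVP to B3LYP-D3(BJ)/def2-SVP this step's reaction energy goes from -43.4 kcal/mol to -53.4 kcal/mol; the shift is -10.0 kcal/mol.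

Within the class, over 92 counted steps, the shift has its median at -8.5 kcal/mol; -9.9 kcal/mol to -7.4 kcal/mol holds eight of ten; this step, one of those counted, lies under that span.

For a further step in this class, the reaction energy at B3LYP-D3(BJ)/def2-SVP is estimated as the one at B3LYP/def2-SVP less 8.5 kcal/mol; 1.4 kcal/mol is the margin, as far as that span reaches from the median; that margin is on the change of level alone.

Worked on this step, -43.4 kcal/mol less 8.5 kcal/mol makes -51.9 kcal/mol, where B3LYP-D3(BJ)/def2-SVP gives -53.4 kcal/mol; the difference, 1.5 kcal/mol, is outside the margin; the rule aside, 10.0 kcal/mol separates the value at B3LYP/def2-SVP from the value at B3LYP-D3(BJ)/def2-SVP.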